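Let us start with what the forecaster has on the board and what it lacks. It has the two drawn structures, the list of bonds that change, and the question. It has no geometry of the saddle point and no energy.

The reactant is `O=[C:7]1C=C[CH:4]([OH:3])[O:6]1`, a five-membered ring in which O6 joins C7 and C4, and C4 also carries the hydroxyl oxygen O3. The product is `O=[C:7](/C=C\[CH:4]=[O:6])[OH:3]`, an open chain. Reading one against the other, C7-O3 forms, C7-O6 breaks, C4-O3 breaks, and C4-O6 rises to a double bond. The hydrogen on O3 stays on O3. The reacting atoms C4, O3, C7 and O6 make a ring of four atoms at the transition state.

Now the reasoning from the structures alone. The forecaster reasoned that O3 would have to approach C7 at a poor angle while its anchor to C4 is being stretched. It thought that the lone pairs of the two oxygens would be pushed close to one another. It argued that the carbon C7 should be a reluctant partner, and that a hydroxyl which keeps its proton should be a weak nucleophile. The forecaster judged the two sides of the equation to be roughly balanced in energy, so that the driving force would do little for the barrier. A costly shift was therefore expected. With balanced energetics and one carbon-oxygen bond at C7 traded for another, the forecaster concluded that the saddle point should be central. It pictured O6 as still partly bound to C7 while O3 would only be starting to bind, so the forming bond was expected to be the longer of the two at C7.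

We turn to the calculation, geometry before energy. In the ring, we begin from C7-O6 measuring 1.37 Å at the reactant end of the path and C4-O3 measuring 1.38 Å. The optimised saddle point has a single imaginary frequency of 432i cm-1, and in it we find C7-O3 measuring 1.93 Å at the transition state. On that distance, the forecast of 1.95 Å for C7-O3 was 0.02 Å too long, which counts as a hit. The other bond at the same carbon comes out as C7-O6 measuring 2.22 Å. The forecast of 1.85 Å for C7-O6 was 0.37 Å too short. For the third bond of the set the structure shows C4-O3 measuring 1.61 Å.

How far has each bond come? A word on definitions: bond orders are Wiberg bond orders in the IAO basis and charges are IAO charges, at B3LYP-D3(BJ)/def2-SVP. By that count, C7-O6 stands at 79% of its change in bond order at the transition state, while C7-O3 stands at 33% of its change in bond order and C4-O3 stands at 36% of its change in bond order. Along the whole path, along the path the bonds change in one stage, and along the path C7-O6 changes before C7-O3. Averaging, on average the three forming and breaking bonds stand at 49% of their change in bond order at the transition state. As to where the saddle point lies, the blind forecast that the transition state would be central holds: the saddle point is central.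

The charges tell us where the electrons go. On the ring oxygen we see a charge of -0.37 e on O6 at the reactant end of the path and a charge of -0.57 e on O6 at the transition state. The carbon it is leaving carries a charge of 0.50 e on C7 at the reactant end of the path and a charge of 0.51 e on C7 at the transition state.

That leaves the energies, and the convention comes with them: unless something else is named, an energy here is an electronic energy at ωB97M-V/def2-TZVP on geometries from B3LYP-D3(BJ)/def2-SVP in the gas phase, and a barrier is counted from the minimum at the reactant end of the path. Between the two ends the calculation finds a reaction energy in electronic energy between the minima at the two ends of the path at ωB97M-V/def2-TZVP//B3LYP-D3(BJ)/def2-SVP in the gas phase that comes to 9.8 kcal/mol. For the climb itself, keeping the structures of the saddle point and of the minima on both sides as B3LYP-D3(BJ)/def2-SVP gave them, the barrier in electronic energy above the minimum at the reactant end of the path in the gas phase is 65.9 kcal/mol at B3LYP-D3(BJ)/def2-SVP, 71.9 kcal/mol at M06-2X/def2-TZVP and 67.6 kcal/mol at ωB97M-V/def2-TZVP. Against the last of these values, the blind forecast of 45.0 kcal/mol for the barrier in electronic energy above the minimum at the reactant end of the path at ωB97M-V/def2-TZVP//B3LYP-D3(BJ)/def2-SVP in the gas phase was 22.6 kcal/mol too low.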